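Bonds to make and break, read off `COCc1ccc([C:2]#[N+:1][S-:9])cc1.Cl[C:8]#[CH:6]>>COCc1ccc(-[c:2]2[n:1][s:9][cH:6][c:8]2Cl)cc1`: C2-C8 and S9-C6 form, C2-N1 and C8-C6 drop in bond order, and nothing is broken outright.

Left side first. `COCc1ccc([C:2]#[N+:1][S-:9])cc1` is a nitrile sulfide: C2 carries the aryl ring and is triple-bonded to N1, N1 bears the formal plus charge, and S9 at the end of the chain bears the formal minus charge. A methoxymethyl group stands para to C2 on the aryl ring, and none of its bonds is on my list of changes. The partner is `[CH:6]#[C:8]Cl`, chloroacetylene: C8 bears the chlorine, C6 bears the hydrogen, and C8-C6 is the triple bond between them.

So the three-atom chain C2, N1, S9 has two ends, C2 and S9, and the alkyne has two ends, C8 and C6. Each end of the chain has to meet one end of the alkyne. The two alkyne ends are different, which leaves a question: which end goes to which? The drawn product `COCc1ccc(-[c:2]2[n:1][s:9][cH:6][c:8]2Cl)cc1` settles that: C8 is joined to C2, and C6 is joined to S9.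

Walking round the product: C2, N1, S9, C6, C8, back to C2. The new ring in the product has five members: three carbons, one nitrogen, one sulfur. Chlorine ends up on the ring carbon next to the one that carries the aryl group, and hydrogen on the ring carbon next to sulfur. Nitrogen and sulfur are bonded on both sides of the arrow. The formal charges of the left side are gone in the product as drawn.

How high is the barrier to this pairing of ends?

No structure was relaxed in a solvent: each number there rests on single points at the gas-phase geometries and is set against the gas phase; energies are electronic, at B3LYP-D3(BJ)/def2-SVP, the barrier counted from the complex of the two partners; 0.5 kcal/mol or less counts as about the same.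

For this pairing the calculation finds a barrier of 16.1 kcal/mol in the gas phase.

The conductor-like model raises the barrier by 1.0 kcal/mol in acetonitrile and raises it by 0.5 kcal/mol in toluene: the second counts as about the same as in the gas phase.

Chlorine stays on C8 and hydrogen stays on C6 on both sides of the arrow.

SMD raises the barrier by 0.5 kcal/mol in acetonitrile and raises it by 0.3 kcal/mol in toluene: both count as about the same as in the gas phase.

For each solvent the two continuum models, the conductor-like one and SMD, give barriers within 0.5 kcal/mol of each other.

The charges are IAO charges.

The labelled atoms as drawn are C2, N1 and S9 of the nitrile sulfide and C8 and C6 of the alkyne, and at them C2-C8 and S9-C6 form and C2-N1 and C8-C6 drop in bond order.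

The labelled atoms bear about as much charge, whatever its sign, at the transition state as at the reactant end of the path.

Take 100 steps computed alike whose labelled atoms bear about as much charge, signs aside, at the transition state: acetonitrile in the conductor-like model lowers the barrier in 46 of them, leaves it about the same in 36 and raises it in 18; this step is among the 18 with the higher barrier; in SMD acetonitrile leaves this step's barrier about the same.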